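How far does the barrier of this step shift between two kinds of calculation, and what do I allow for on the next step like it?

Take the groups at the reacting atoms straight from the drawing: `C[N+:7](C)([O-:9])[CH2:4]/[CH:6]=[CH:2]/c1ccc(Br)cc1>>C[N:7](C)[O:9][C@H:2](c1ccc(Br)cc1)[CH:6]=[CH2:4]`. The step drawn here, read from left to right, is a [2,3]-Meisenheimer rearrangement of an allylic amine oxide. In the reactant, N7 carries a positive formal charge and bears two methyl groups, the negatively charged O9 and the methylene carbon C4. C4 is joined to C6, which is double-bonded to C2, and C2 bears a hydrogen and a para-bromophenyl ring. C4-N7 breaks, and C2-O9 forms as a new bond. C2-C6 drops to a single bond, and C6-C4 rises to a double bond. In the product, O9 bridges N7 and C2, and both formal charges are gone. C2 is now a stereocentre bearing the aryl ring and a vinyl group, and C4 is the terminal methylene carbon of that vinyl group.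

Electronic energies in the gas phase, barriers from the reactant at its lowest located minimum; both levels on geometries from B3LYP-D3(BJ)/def2-SVP. From M06-2X/def2-TZVP to ωB97M-V/def2-TZVP this step's barrier goes from 24.0 kcal/mol to 22.1 kcal/mol: by -1.9 kcal/mol. The 33 steps of its class computed alike show -1.5 kcal/mol in the median for that change, eight of ten between -1.9 kcal/mol and +0.2 kcal/mol: this step lies at the lower edge of that span. The class moves by -1.5 kcal/mol in the median, by less than its allowance; on a single step the median may help or not; the barrier at ωB97M-V/def2-TZVP of a next step computed alike is estimated by its barrier at M06-2X/def2-TZVP with the class's median added, give or take 1.7 kcal/mol: it held in eight of ten or more of these steps. This step's own barriers, 24.0 kcal/mol at M06-2X/def2-TZVP and 22.1 kcal/mol at ωB97M-V/def2-TZVP, differ by 1.9 kcal/mol; the sum with the median, 22.5 kcal/mol, is 0.4 kcal/mol off, within the allowance. This step belongs to the 33 steps counted.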